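Question: for the rearrangement `C=[C:6]=[N:5][CH:3]1[CH2:7][CH:9]1[OH:2]>>C=[C:6](/[N:5]=[CH:3]\[CH:9]=[CH2:7])[OH:2]`, follow the bond changes along the path and say where the transition state lies and how high the barrier is.

The reactant `C=[C:6]=[N:5][CH:3]1[CH2:7][CH:9]1[OH:2]` holds a three-membered carbon ring made of C3, C7 and C9. C3 carries the nitrogen N5, which is doubly bonded to C6, and C6 is in turn doubly bonded to a terminal methylene group. C9, the ring neighbour of C3, carries the hydroxyl oxygen O2. C7 is the ring's methylene carbon. In the product `[CH2:7]=[CH:9]/[CH:3]=[N:5]\[C:6](=C)[OH:2]` the ring is gone. The bond C6-O2 forms, the bonds C3-C7 and C9-O2 break. C6-N5 drops to a single bond, C3-N5 rises to a double bond, and C9-C7 rises to a double bond. The hydroxyl group has therefore moved from C9 to C6, and the reacting atoms O2, C6, N5, C3, C7 and C9 are those that must come into play.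

From the structures alone, the forecaster reasoned that a lone pair on O2 would attack C6, the central carbon of the cumulated unit, and that this would push the pi bond between C6 and N5 over toward C3. It reasoned that C3-C7 would have cause to open only once C3 had taken on imine character, and that its electrons would then build the C9-C7 double bond and expel O2 from C9. The forecaster expected C6-O2 to change ahead of C3-C7, with the opening of the ring and the loss of C9-O2 coming as a second stage beyond the top. The forecaster pictured a transition state that would still look like the reactant. For the barrier, the forecaster argued that the geometry of the attack should be reasonable and that the opening of the ring should help, but that an unassisted neutral oxygen would have to pay for attacking the cumulene.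

Two conventions before the path is followed. For the energies, barriers are counted from the minimum at the reactant end of the path; unless something else is named they are given in electronic energy, in the gas phase, at B3LYP-D3(BJ)/def2-SVP. For the bonds, charges are IAO charges and bond orders are Wiberg bond orders in the IAO basis.

Look at the distance between O2 and C6 and at the ring bond at the start of the stretch: 1% into the stretch of the path in which the bonds change, the electronic energy at B3LYP-D3(BJ)/def2-SVP in the gas phase stands at 18.7 kcal/mol above the minimum at the reactant end of the path; C6-O2 is 2.25 Å long (bond order 0.09), C3-C7 is 1.68 Å long (0.88), C9-O2 is 1.38 Å long (1.00).

Where does the top of the path lie? In the calculation, the transition state comes at 48% of the stretch of the path in which the bonds change. On its position, the blind forecast that the transition state would be early holds: judged by how far the bond changes have come, the transition state is early.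

The height of that top comes out as a barrier of 53.8 kcal/mol in electronic energy above the minimum at the reactant end of the path at B3LYP-D3(BJ)/def2-SVP in the gas phase. An energy at the second level on the same geometries yields a barrier of 58.6 kcal/mol in electronic energy above the minimum at the reactant end of the path at ωB97M-V/def2-TZVP//B3LYP-D3(BJ)/def2-SVP in the gas phase. The blind forecast of 28.0 kcal/mol for the barrier in electronic energy above the minimum at the reactant end of the path at B3LYP-D3(BJ)/def2-SVP in the gas phase lies 25.8 kcal/mol under the calculated value.

Beyond the top the bond to watch is the old link of the oxygen to the ring carbon, beside the new one to C6: 74% into the stretch of the path in which the bonds change, the electronic energy at B3LYP-D3(BJ)/def2-SVP in the gas phase stands at 33.9 kcal/mol above the minimum at the reactant end of the path; C6-O2 is 1.54 Å long (bond order 0.84), C3-C7 is 2.30 Å long (0.10), C9-O2 is 1.80 Å long (0.32).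

Do the two breaking bonds go one after the other? For this pair, along the path C9-O2 lags behind C3-C7. Regarding the new bond and the ring bond, the blind forecast that C6-O2 would change before C3-C7 along the path stays open: the calculation does not settle it. As to the shape of the path as a whole, the forecast that the path would run in two stages does not hold: along the path the bonds change in one stage.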